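I look at what sits on the reacting atoms: `c1(cc(C)nc2c1cccc2)[C:6](c1ccc(c(c1)F)OC)=[CH2:2].[C:3](F)(F)F>>c1(cc(c2ccccc2n1)[C:6]([CH2:2][C:3](F)(F)F)c1cc(c(cc1)OC)F)C`. C6 carries two rings. One is a benzene ring with a methoxy group and a fluorine. The other is a quinoline ring with a methyl group. C2 is a plain methylene end, with two hydrogens, double-bonded to C6. C3 is the carbon of the trifluoromethyl radical, and it bears three fluorines. In kind, the step is an attack of a carbon radical at the methylene end of a vinyl arene. I commit to the bond changes. C2-C3 forms. C2-C6 falls to a single bond. In the product C6 carries the unpaired electron.

What should the structures give? The forecaster reasoned that the radical was very reactive and strongly electrophilic. It reasoned that a strong new bond to carbon would make the step strongly exothermic. With that driving force, the transition state should be very early. C2-C3 should remain long there. The forecaster pictured the two partners joined by weak contacts between the radical and the pi system. Those contacts should be partly given up at the saddle point. The barrier should be small but above zero.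

Now the geometry. I read C2-C3 at 2.59 Å in the transition structure and C2-C6 at 1.34 Å at the saddle. The forecast of 2.40 Å for C2-C3 lay 0.19 Å too short. I set C2-C6 at 1.33 Å at the reactant end next to C2-C6 at 1.50 Å at the path's product end. For the new bond I note C2-C3 at 1.51 Å at the path's end.

Next I need an energy. Values are gas-phase electronic energy, counted from the complex of the two partners. The source of both geometries and energies is a neural network potential named OrbMol v2. I commit to the height: the step has a barrier of 1.1 kcal/mol. The blind forecast of 2.5 kcal/mol for the barrier ended up 1.4 kcal/mol too high. One question remains: where does the step finish? The calculation gives a reaction energy that comes to -45.8 kcal/mol from one end of the path to the other. The barrier counts from a single conformer and arrangement of the partners, and a lower one is not ruled out. The potential stands in for ωB97M-V/def2-TZVPD.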